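`C/[CH:1]=[N+:4](/C)[O-:5].c1cc([C:6]#[CH:3])co1`

In the first molecule, C1 carries a methyl group and a hydrogen, N4 carries a methyl group and the formal positive charge, and O5 bears the formal negative charge. In the second, the triple bond joins C6, which carries the furan ring, to C3, which carries a hydrogen. The reaction is drawn as `C/[CH:1]=[N+:4](/C)[O-:5].c1cc([C:6]#[CH:3])co1>>C[C@@H:1]1[N:4](C)[O:5][CH:3]=[C:6]1c1ccoc1`. Two bonds form, C1-C6 and O5-C3, while C1-N4 drops to a single bond and C6-C3 becomes the ring double bond. The product holds a five-membered ring, and the furan ring stays on C6. As drawn, from left to right, this step is a 1,3-dipolar cycloaddition of a nitrone to an alkyne.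

The forecaster reasoned that the nitrone is a fairly nucleophilic dipole and that the furyl alkyne is only a mild acceptor. The forecaster judged that the frontier orbital gap would be moderate. It expected the methyl groups on C1 and N4 to add some cost at C1. It reasoned that placing the furan ring next to C1 would give up some electronic matching. For the reaction energy, the forecaster reasoned that two sigma bonds would replace a pi bond of the nitrone and a pi bond of the alkyne. It expected the oxygen and the furan ring to stabilise the remaining ring double bond.

For the numbers that follow, unless something else is named, an energy here is an electronic energy at ωB97M-V/def2-TZVP on geometries from B3LYP-D3(BJ)/def2-SVP in the gas phase and a barrier is counted from the separated molecules. The calculation finds a barrier of 15.4 kcal/mol at ωB97M-V/def2-TZVP//B3LYP-D3(BJ)/def2-SVP in the gas phase, in electronic energy, above the separated molecules. The blind forecast of 15.5 kcal/mol for the barrier in electronic energy above the separated molecules at ωB97M-V/def2-TZVP//B3LYP-D3(BJ)/def2-SVP in the gas phase proved 0.1 kcal/mol too high, which counts as a hit. Zero-point vibration comes next: going from electronic energy to electronic energy with zero-point energy at B3LYP-D3(BJ)/def2-SVP in the gas phase raises the barrier, counted from the separated molecules, by 1.3 kcal/mol. The corrected saddle point stands at a barrier of 16.7 kcal/mol at ωB97M-V/def2-TZVP//B3LYP-D3(BJ)/def2-SVP in the gas phase, in electronic energy with zero-point energy, above the separated molecules. Enthalpy comes after it: going from electronic energy to enthalpy at B3LYP-D3(BJ)/def2-SVP in the gas phase moves the barrier, counted from the separated molecules, by 0.7 kcal/mol: the two values count as about the same. Its value is a barrier of 16.1 kcal/mol at ωB97M-V/def2-TZVP//B3LYP-D3(BJ)/def2-SVP in the gas phase, in enthalpy, above the separated molecules. Free energy is the next kind: going from electronic energy to free energy (harmonic, 1 atm) at B3LYP-D3(BJ)/def2-SVP in the gas phase raises the barrier, counted from the separated molecules, by 13.8 kcal/mol. The harmonic treatment yields a barrier of 29.2 kcal/mol at ωB97M-V/def2-TZVP//B3LYP-D3(BJ)/def2-SVP in the gas phase, in free energy (harmonic, 1 atm), above the separated molecules.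

The treatment of low modes after Grimme gives each vibration an entropy between that of a harmonic oscillator and that of a free rotor, closer to the rotor the softer the vibration, while zero-point energy and enthalpy stay harmonic. With this treatment, going from electronic energy to free energy (low modes after Grimme, 1 atm) at B3LYP-D3(BJ)/def2-SVP in the gas phase raises the barrier, counted from the separated molecules, by 14.7 kcal/mol. The resulting value is a barrier of 30.1 kcal/mol at ωB97M-V/def2-TZVP//B3LYP-D3(BJ)/def2-SVP in the gas phase, in free energy (low modes after Grimme, 1 atm), above the separated molecules. The standard state is the last choice: the harmonic treatment then yields a barrier of 27.3 kcal/mol at ωB97M-V/def2-TZVP//B3LYP-D3(BJ)/def2-SVP in the gas phase, in free energy (harmonic, 1 M), above the separated molecules, and the treatment of low modes yields a barrier of 28.2 kcal/mol at ωB97M-V/def2-TZVP//B3LYP-D3(BJ)/def2-SVP in the gas phase, in free energy (low modes after Grimme, 1 M), above the separated molecules.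

The path ends with a -41.4 kcal/mol reaction energy at ωB97M-V/def2-TZVP//B3LYP-D3(BJ)/def2-SVP in the gas phase, in electronic energy, between the minima at the two ends of the path. The geometry method gives a -39.5 kcal/mol reaction energy at B3LYP-D3(BJ)/def2-SVP in the gas phase, in electronic energy, between the minima at the two ends of the path. The step delivers a -48.3 kcal/mol reaction energy at ωB97M-V/def2-TZVP//B3LYP-D3(BJ)/def2-SVP in the gas phase, in electronic energy, between the separate, relaxed molecules of the two sides. The blind forecast of -46.0 kcal/mol for the reaction energy in electronic energy between the separate, relaxed molecules of the two sides at ωB97M-V/def2-TZVP//B3LYP-D3(BJ)/def2-SVP in the gas phase proved 2.3 kcal/mol too high.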